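`C[N-:8][N+:5]#[C:6]C(F)(F)F.C[C:3](C)=[CH:9]CC#N>>C[N:8]1[N:5]=[C:6](C(F)(F)F)[C:3](C)(C)[C@H:9]1CC#N`

`C[N-:8][N+:5]#[C:6]C(F)(F)F.C[C:3](C)=[CH:9]OC(F)(F)F>>C[N:8]1[N:5]=[C:6](C(F)(F)F)[C:3](C)(C)[C@H:9]1OC(F)(F)F`

The pair shown is made of two reactions of a single class: each time, from left to right as drawn, a 1,3-dipolar cycloaddition of a nitrile imine to an alkene.

The one thing changed between the two is the group on C9 of the alkene: the cyanomethyl member carries a cyanomethyl group there, the trifluoromethoxy member a trifluoromethoxy group. In both members the left-hand side is two separate molecules. One is the nitrile imine, the same in both, with a methyl group and a negative charge on N8, a positive charge on N5, and a trifluoromethyl group on C6. The other is the alkene, with two methyl groups on C3 and the changed group on C9. The right-hand side is one neutral molecule built on a five-membered ring of N8, N5, C6, C3 and C9.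

Two bonds form: C6-C3 and N8-C9. No link between two atoms is gone. C3-C9 drops to a single bond, and C6-N5, triple on the left, stands double on the right. The formal charges on N8 and N5 are gone.

The changed group sits directly on C9 on both sides, so it is on an atom whose bonds change: an alkene carbon on the left, a ring carbon bonded to N8 on the right. In the cyanomethyl member a methylene carbon joins C9, with the cyano group one atom further out. In the trifluoromethoxy member an oxygen joins C9, with the carbon bearing three fluorines one atom further out.

The four numbers rest on the structures optimised at B3LYP-D3(BJ)/def2-SVP, on which the harmonic frequencies are computed at the same level; for both members the reaction energy is taken between the separate, relaxed molecules of the two sides, right-hand side less left-hand side; two reaction energies within 1.0 kcal/mol of each other are too close to call; otherwise the more negative one is named as the lower; the reaction energies compared come from the single level B3LYP-D3(BJ)/def2-SVP, for the gas phase; a molecule's zero-point-corrected energy takes in, beside the electronic energy, the energy that its harmonic vibrations keep at absolute zero.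

The reaction energies in electronic energy are -70.1 kcal/mol (the cyanomethyl member) and -72.7 kcal/mol (the trifluoromethoxy member), so that the trifluoromethoxy member lies 2.6 kcal/mol lower.

Taken in the zero-point-corrected energy, the reaction energy is -65.1 kcal/mol in the cyanomethyl member's case and -68.0 kcal/mol in the trifluoromethoxy member's, so that the trifluoromethoxy member lies 2.9 kcal/mol lower.

Subtracting the cyanomethyl member's reaction energy from the trifluoromethoxy member's gives the energy of a formal exchange: the trifluoromethoxy member's reaction forwards, the cyanomethyl member's backwards.

From electronic energy to the zero-point-corrected energy, +5.0 kcal/mol is the shift of the cyanomethyl member's reaction energy and +4.7 kcal/mol that of the trifluoromethoxy member's; the difference reads -2.6 kcal/mol in electronic energy and -2.9 kcal/mol in the zero-point-corrected energy and so changes by 0.3 kcal/mol.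

For this class the count runs over 178 pairs, which draw on 213 reactions: signs aside, the median is 5.2 kcal/mol for a reaction energy's shift and 0.3 kcal/mol for a difference's change, and 0.5 kcal/mol bounds the change in eight pairs out of ten; a lower member can be named in electronic energy in 123 pairs: in the zero-point-corrected energy the same member is lower in 117, the other in none, and the call is too close in 6; this pair is one of the pairs counted for the class.

If a further pair from the class is to be judged, the difference in the zero-point-corrected energy can be put equal to the one in electronic energy, a rule that is off by 0.5 kcal/mol or less eight times out of ten; the lower member stays the lower in 117 of 123 pairs that can be ranked; for a single reaction energy the median shift is 5.2 kcal/mol: at least twice a difference's 0.3 kcal/mol; the accuracy of the harmonic treatment is not what these counts test.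

The rule, applied to this pair, misses by 0.3 kcal/mol, within the 0.5 kcal/mol allowed; the trifluoromethoxy member stays the lower member, in electronic energy and in the zero-point-corrected energy.

How often such an estimate holds was counted on some computed cases of the class; for further cases it may hold less often.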